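How high is the barrier for handing a thiophene ring from boron to palladium? The answer begins with the drawing.

`[Pd+:4]([c:1]1cc2c(nc1C1CC1)ncc(C(N[C@H]1C[C@@](C)(O)C1)=O)c2)(<-[P:3](C)(C)C)<-[OH:6][B-:2]([c:5]1sccc1)(O)O>>[Pd:4]([c:5]1sccc1)([c:1]1c(C2CC2)nc2ncc(cc2c1)C(=O)N[C@H]1C[C@@](C1)(C)O)(<-[OH:6][B:2](O)O)<-[P:3](C)(C)C`

What happens here is a transmetalation from boron to palladium. Pd4 holds C1, a ring carbon in a pair of fused pyridine rings. A cyclopropyl group sits on the neighbouring ring carbon, and the far ring carries an amide whose nitrogen leads to a cyclobutane bearing a methyl and a hydroxy group on one carbon. The phosphine is trimethylphosphine, bound through P3. O6 links B2 to Pd4 through the arrow of the drawing, and B2 also carries two hydroxy groups and the thiophene ring, attached through C5. The drawing puts a positive charge on Pd4 and a negative charge on B2, and both charges are gone in the end structure, where O6 still sits on Pd4 and B2 carries hydroxy groups alone. The thiophene ring is the group on the move. C5 leaves B2 for Pd4.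

The origin of both energies and geometries is OrbMol v2 (a neural network potential).

The drawing leaves several questions open. Has C5 already reached Pd4 before the step begins? C5 already touches Pd4 at the start, though the drawing shows no bond between the two. Which groups face each other across Pd4 on the way over? At the saddle point C5 stands opposite P3, and O6 opposite C1. How do the bonds at the moving carbon respond? At the start Pd4-C5 is 2.32 Å, at the transition state 2.15 Å, at the end 2.04 Å. C5-B2 passes from 1.66 Å at the start to 2.04 Å at the saddle. What happens to the link through O6? Pd4-O6 passes from 2.13 Å at the start to 2.16 Å at the transition state. At the start the angle C1-Pd4-O6 is 173°, at the transition state 172°, at the end 175°. Does B2 change its shape as it lets go of the ring? The total of the angles between the oxygens at B2 is 331° at the start, 344° in the transition state and 360° at the end. Do the other bonds at Pd4 take part? At the start Pd4-P3 is 2.23 Å, at the transition state 2.27 Å, at the end 2.33 Å. At the start Pd4-C1 is 1.98 Å, at the saddle point 1.99 Å, at the end 1.98 Å.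

The potential stands in for ωB97M-V in def2-TZVPD.

The energies now settle the opening question.

Numbers mean gas-phase electronic energy, counted from the starting minimum.

This step has a barrier of 11.6 kcal/mol.

The barrier is that of a single initial conformer.

The end minus the start comes to 0.4 kcal/mol, and the two count as level.

This is a single step of the cycle, from a complex taken as already formed.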